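On first seeing `CC(C)(C)/[CH:4]=[CH:5]/[CH2:2][O:6][C:9](C)=[CH2:8]`, the forecaster thought of a six-centre shift of an allyl vinyl ether that should run without an intermediate. What do the drawn structures themselves say? O6 is bonded to the methylene carbon C2 and to C9, which carries a methyl group and the terminal methylene C8. C4, at the other end of the allyl part, carries the tert-butyl group. On the way to `CC(C)(C)[C@H:4]([CH2:8][C:9](C)=[O:6])[CH:5]=[CH2:2]` the C8-C4 bond forms and the O6-C2 bond breaks. C9-O6 rises to a double bond and C8-C9 drops to a single bond. C2-C5 rises to a double bond and C5-C4 drops to a single bond. The reacting atoms form a ring of six atoms at the saddle point, and its shape is a boat.

What did the forecaster make of the substituents? The forecaster reasoned that the methyl group on C9 would stabilise the developing ketone, and it reasoned that this would ease the cleavage at O6. The forecaster argued that the tert-butyl group stands on the very carbon that must receive C8, so the forming bond should be long. The forecaster assumed an intrinsic cost for a chair path, and it thought that the eclipsed boat would add to that cost. With making and breaking each expected to be moderately advanced, the forecaster judged that the transition state would be central.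

A sceptic asks for the geometry before any energy. How long is the forming bond at the saddle point? The optimised structure has C8-C4 measuring 2.44 Å at the transition state, against C8-C4 measuring 1.54 Å at the product end of the path. The blind forecast of 2.30 Å for C8-C4 at the transition state came out 0.14 Å too short, which counts as a hit. And the bond that has to go? It starts as O6-C2 measuring 1.42 Å at the reactant end of the path, and the saddle point shows O6-C2 measuring 1.99 Å at the transition state. On this second distance, the forecast of 1.92 Å for O6-C2 came out 0.07 Å too short, which counts as a hit.

Lengths alone do not tell how far a bond has changed, and a definition is needed: by bond order is meant the Wiberg bond order in the IAO basis, by charge the IAO charge. The calculation finds C8-C4 with a bond order of 0.30 at the transition state and O6-C2 with a bond order of 0.37. Turned into progress, C8-C4 stands at 30% of its change in bond order, while O6-C2 stands at 60% of its change in bond order. As for the sequence, along the path O6-C2 changes before C8-C4. What of the four bonds that only change their order? Around the ring stand C9-O6 with a bond order of 1.40 at the transition state, C2-C5 with a bond order of 1.44 and C8-C9 with a bond order of 1.47. The sixth is C5-C4 with a bond order of 1.49. Does oxygen take up charge on the way? O6 goes from a charge of -0.34 e on O6 at the reactant end of the path to a charge of -0.44 e on O6 at the transition state. Where on the path does the saddle point then stand? On average the two forming and breaking bonds stand at 45% of their change in bond order. The blind forecast that the transition state would be central holds: the transition state is central.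

How many stages are there to climb? The path runs in one stage. Before any height can be quoted, it has to be known what is being counted, and the convention is this: unless something else is named, an energy here is a free energy (low modes after Grimme, 1 atm) at B3LYP-D3(BJ)/def2-SVP in the gas phase, and a barrier is counted from the reactant at its lowest located minimum. What lies at the far end? The products sit at a reaction energy in free energy (low modes after Grimme, 1 atm) between the separate, relaxed molecules of the two sides at B3LYP-D3(BJ)/def2-SVP in the gas phase that comes to -16.5 kcal/mol. Does a surrounding medium matter? In the polar case, going from the gas phase to a conductor-like polarizable continuum model of acetonitrile at B3LYP-D3(BJ)/def2-SVP, in electronic energy, lowers the barrier, counted from the reactant at its lowest located minimum, by 1.7 kcal/mol. How much hangs on the functional? One other functional returns a barrier in free energy (low modes after Grimme, 1 atm) above the reactant at its lowest located minimum at M06-2X/def2-TZVP//B3LYP-D3(BJ)/def2-SVP in the gas phase that comes to 36.5 kcal/mol. Another yields a barrier in free energy (low modes after Grimme, 1 atm) above the reactant at its lowest located minimum at PBE0-D3(BJ)/def2-TZVP//B3LYP-D3(BJ)/def2-SVP in the gas phase that comes to 31.8 kcal/mol. Finally the climb at the level of the geometry itself comes out as a barrier in free energy (low modes after Grimme, 1 atm) above the reactant at its lowest located minimum at B3LYP-D3(BJ)/def2-SVP in the gas phase that comes to 28.8 kcal/mol. The blind forecast of 36.0 kcal/mol for the barrier in free energy (low modes after Grimme, 1 atm) above the reactant at its lowest located minimum at B3LYP-D3(BJ)/def2-SVP in the gas phase came out 7.2 kcal/mol too high.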